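How high is the barrier for this step? We turn to the drawing of a cyclopentanone and an iridium hydride complex: `COc1ccc([C@H]2CC[C:1](=[O:2])C2)cc1OC1CCCC1.[IrH+:6]<-1<-2<-3<-45(<-[NH2:7]CC[N:5]5S(=O)(=O)C)<-[cH]5[cH-]1[cH]4[cH]3[cH]25>>COc1ccc([C@H]2CC[C@H:1]([OH:2])C2)cc1OC1CCCC1.[Ir+:6]<-1<-2<-3<-45([NH:7]CC[N:5]5S(=O)(C)=O)<-[cH]5[cH-]1[cH]4[cH]2[cH]53`. The step is the reduction of a carbonyl group by an iridium hydride and the amine bound beside it. On the metal we find H6 at Ir6, and H7 sits on N7, while O2 forms the carbonyl at C1. The structures and energies are those of the neural network potential OrbMol v2. An arrow in the drawing marks a ligand atom that lends electrons to the metal, and neighbouring carbons with arrows are held side-on as one unit. The ligands on Ir6 at the start include cyclopentadienyl and a mesylated ethylenediamine. We see two carbons linking N7 to N5, and a methyl sulfonyl group on N5. The whole is neutral, as the charges drawn on the metal and on its ring cancel. On the organic partner, the aryl group carries methoxy and cyclopentyloxy groups, with a single ring carbon between its point of attachment and C1. At the start and at the end the two drawn molecules form a single complex. The end of the drawing holds an alcohol at C1 and an amido nitrogen, N7, on Ir6. In the drawing C1-H6 and O2-H7 form while Ir6-H6 and N7-H7 break.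

The forecaster had the structures, the type of step, the method and a remark on the start, and no number. The forecaster took the sulfonyl group on N5 to draw electron density from the metal, leaving the hydride less eager to depart than on a richer, methylated ring, and the bare ring to give less push. Still, it reasoned, the proton on N7 could hydrogen-bond to O2, polarising the carbonyl and paying for much of the hydride transfer. It judged that the cyclopentanone offered little hindrance at C1 and no conjugation to lose, and that the distant aryl group was a spectator. The forecaster therefore pictured a concerted but asynchronous passage, hydride leading and proton following, over a modest barrier from a hydrogen-bonded start. It reasoned that the products gained donation from the amido nitrogen into the metal but lost a strong metal-hydride bond, and it judged the step mildly uphill. From an uphill step it expected a somewhat late saddle, with the bond from Ir6 to H6 well stretched and the new bond from C1 to H6 still long.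

Now we walk along the calculated path, beginning with the travelling hydrogens. Ir6-H6 runs from 1.59 Å before the step to 1.85 Å in the transition structure, and N7-H7 goes from 1.02 Å before the step to 1.22 Å at the saddle. C1-H6 passes from 1.24 Å at the saddle to 1.10 Å after the step, and after the step O2-H7 stands at 0.97 Å. No length is given for O2-H7 at the saddle, where the method is less sure. At the transition state the hydride lies nearer to carbon than to the metal but still bridges both, and the proton is on the move. The angle N7-H7-O2 is 167° in the transition state. We follow the carbonyl too. Before the step O2-C1 is 1.21 Å, at the transition state 1.32 Å, after the step 1.42 Å. On the chelate we read two further distances. At the saddle point Ir6-N7 is 2.08 Å; it is 2.14 Å before the step and 1.94 Å after the step, and Ir6-N5 reads 2.06 Å in the transition structure, against 2.09 Å before the step and 2.01 Å after the step. We set these against the forecast. The guess for C1-H6 at the transition state, 1.50 Å, lay 0.26 Å too long, and for Ir6-H6 in the transition state the forecast was 1.76 Å, 0.09 Å too short.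

We come to the energies. OrbMol v2 aims to copy ωB97M-V/def2-TZVPD; a small network trained at this level on like steps corrected the electronic energies. The electronic energies include no zero-point energy, while a hydrogen moves in this step. Counting starts at the starting minimum, with gas-phase electronic energy. The calculation finds a climb of 26.3 kcal/mol to the saddle point. The barrier is counted from a single arrangement and conformer of the partners, and a lower one may exist. The guess of 11.0 kcal/mol for the barrier came out 15.3 kcal/mol too low. The end lies 9.7 kcal/mol above the start. The path also holds a return barrier of 16.6 kcal/mol. On end minus start the forecaster said 6.0 kcal/mol, which is 3.7 kcal/mol too low.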